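How high a barrier stands between two open-chain molecules and the ring they close?

The step as drawn is `CC[N:3]=[N+:6]=[N-:2].COC(=O)[C:1]#[N:5]>>CC[n:3]1[n:6][n:2][n:5][c:1]1C(=O)OC`. The step drawn here, read from left to right, is a 1,3-dipolar cycloaddition of an organic azide to a nitrile. Partner A is `CC[N:3]=[N+:6]=[N-:2]`, which bears N2, N3 and N6, and partner B is `COC(=O)[C:1]#[N:5]`, which bears C1 and N5.

Which bonds have to form? Along the chain of partner A, N3 carries the ethyl group, N6 stands in the middle with its formal positive charge, and N2 is the end atom with its formal negative charge. In partner B, C1 carries the ester group and is joined to N5 by a triple bond. Two bonds form, N3-C1 and N2-N5, and N3, N6, N2, N5 and C1 become one ring. The ring of the product has five members, and the ethyl group and the ester group sit on neighbouring ring atoms.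

The drawing leaves several questions open. How far have the new bonds come when the energy peaks? What has become of N6-N2 and C1-N5 by then? Which partner gives up electrons as the two meet?

Start with the geometry of the saddle point. The optimised structure, with a single imaginary frequency of 418i cm-1, has N3-C1 at 1.90 Å and N2-N5 at 2.21 Å at the transition state. The product has an N3-C1 distance of 1.36 Å at the product end of the path and an N2-N5 distance of 1.34 Å.

How far has each new bond come in terms of bonding? The bond orders are of Wiberg's kind, in the IAO basis and the charges are IAO charges, at B3LYP-D3(BJ)/def2-SVP. The saddle point carries an N3-C1 bond order of 0.42 at the transition state and an N2-N5 bond order of 0.30. N3-C1 stands at 34% of its change in bond order, and N2-N5 stands at 22% of its change in bond order.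

And the multiple bonds of the two partners? At the saddle point the structure has an N6-N2 bond order of 2.17 and a C1-N5 bond order of 2.45.

Where between the two ends does the saddle point lie? On average the two forming bonds stand at 28% of their change in bond order, and the transition state is early.

Does the path pause at an intermediate on its way to the ring? The path runs in one stage.

Now the electrons. Partner A has given up 0.16 e of charge at the transition state, and partner B has taken up 0.16 e of charge at the transition state. Two pairings of occupied and empty orbitals stand open, one for each direction of electron flow. The gap from the HOMO of partner B to the LUMO of partner A at B3LYP-D3(BJ)/def2-SVP, 8.2 eV, is larger than the gap from the HOMO of partner A to the LUMO of partner B at B3LYP-D3(BJ)/def2-SVP, 4.9 eV.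

How high is the climb to the saddle point? The level is ωB97M-V/def2-TZVP//B3LYP-D3(BJ)/def2-SVP in the gas phase and the energies are given in electronic energy, unless something else is named; a barrier is counted from the separated molecules. The calculation gives a barrier in electronic energy above the separated molecules at ωB97M-V/def2-TZVP//B3LYP-D3(BJ)/def2-SVP in the gas phase that comes to 19.2 kcal/mol.

What does it cost to bend each partner into shape, and what does their attraction pay back? The 19.7 kcal/mol of electronic energy to distort partner A, the 11.6 kcal/mol of electronic energy to distort partner B and the electronic interaction energy of -17.4 kcal/mol between them add up to the barrier of 13.9 kcal/mol in electronic energy above the separated molecules at B3LYP-D3(BJ)/def2-SVP in the gas phase.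

Where does the step end? The ring closes with a reaction energy of -41.8 kcal/mol in electronic energy between the separate, relaxed molecules of the two sides at ωB97M-V/def2-TZVP//B3LYP-D3(BJ)/def2-SVP in the gas phase.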